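`C/[N:9]=[C:3](\c1ccc(-c2ccncc2)cc1)[N:8]=[N+:5]=[N-:4]`

Let us start with what is drawn on the board. C3 carries an aryl group, a benzene ring with a pyridine ring at its para position. C3 is also double-bonded to N9, which bears a methyl group, and singly bonded to N8, the inner nitrogen of the azide group. That azide runs from N8 through N5 to the terminal N4, with the formal positive charge on N5 and the formal negative charge on N4. Now we write the step out: `C/[N:9]=[C:3](\c1ccc(-c2ccncc2)cc1)[N:8]=[N+:5]=[N-:4]>>C[n:9]1[c:3](-c2ccc(-c3ccncc3)cc2)[n:8][n:5][n:4]1`. The right-hand side has a five-membered ring of one carbon and four nitrogens, with the methyl group still on N9 and the aryl group still on C3. N9-N4 is the new bond, while C3-N8, N9-C3, N8-N5 and N5-N4 change their order.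

The step drawn here, read from left to right, is an azide-tetrazole ring closure.

How high is the saddle point between these two structures? And when we say "the barrier", which number do we mean? Energies are given in electronic energy at ωB97M-V/def2-TZVP//B3LYP-D3(BJ)/def2-SVP in the gas phase, unless something else is named, and a barrier is counted from the reactant at its lowest located minimum. On that footing, the calculation gives a barrier in electronic energy above the reactant at its lowest located minimum at ωB97M-V/def2-TZVP//B3LYP-D3(BJ)/def2-SVP in the gas phase that comes to 13.9 kcal/mol.

That is one number for one saddle point. What happens to it when we keep the structures and change only the method? With the saddle point and the minima on both sides kept as optimised at B3LYP-D3(BJ)/def2-SVP, the barrier in electronic energy above the reactant at its lowest located minimum in the gas phase comes to 13.0 kcal/mol at B3LYP-D3(BJ)/def2-SVP, 12.1 kcal/mol at B3LYP/6-31G(d), 14.7 kcal/mol at M06-2X/6-31G(d), 13.9 kcal/mol at PBE0-D3(BJ)/def2-TZVP and 13.9 kcal/mol at ωB97M-V/def2-TZVP.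

We can set each method against the one that supplied the geometries, taking them in turn. Set against B3LYP-D3(BJ)/def2-SVP, B3LYP/6-31G(d)//B3LYP-D3(BJ)/def2-SVP moves the barrier, counted from the reactant at its lowest located minimum, by 0.9 kcal/mol, which counts as about the same, both in electronic energy in the gas phase. Next, set against B3LYP-D3(BJ)/def2-SVP, M06-2X/6-31G(d)//B3LYP-D3(BJ)/def2-SVP raises the barrier, counted from the reactant at its lowest located minimum, by 1.6 kcal/mol, both in electronic energy in the gas phase. For the third comparison, set against B3LYP-D3(BJ)/def2-SVP, PBE0-D3(BJ)/def2-TZVP//B3LYP-D3(BJ)/def2-SVP moves the barrier, counted from the reactant at its lowest located minimum, by 0.9 kcal/mol, which counts as about the same, both in electronic energy in the gas phase.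

Last comes the surrounding medium, and we have four continuum settings to try. What does each one do to the barrier? To begin, going from the gas phase to a conductor-like polarizable continuum model of acetonitrile at B3LYP-D3(BJ)/def2-SVP, in electronic energy, moves the barrier, counted from the reactant at its lowest located minimum, by 0.6 kcal/mol, which counts as about the same. With the second setting, going from the gas phase to the SMD (solvation model based on density) continuum model of acetonitrile at B3LYP-D3(BJ)/def2-SVP, in electronic energy, lowers the barrier, counted from the reactant at its lowest located minimum, by 1.3 kcal/mol. Turning to the other solvent, going from the gas phase to a conductor-like polarizable continuum model of toluene at B3LYP-D3(BJ)/def2-SVP, in electronic energy, moves the barrier, counted from the reactant at its lowest located minimum, by 0.3 kcal/mol, which counts as about the same. In the fourth setting, going from the gas phase to the SMD (solvation model based on density) continuum model of toluene at B3LYP-D3(BJ)/def2-SVP, in electronic energy, moves the barrier, counted from the reactant at its lowest located minimum, by 1.0 kcal/mol, which counts as about the same.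

Where does the step lead once the ring is closed? The path ends with a reaction energy in electronic energy between the minima at the two ends of the path at B3LYP-D3(BJ)/def2-SVP in the gas phase that comes to -18.0 kcal/mol. The step has a reaction energy in electronic energy between the minima at the two ends of the path at ωB97M-V/def2-TZVP//B3LYP-D3(BJ)/def2-SVP in the gas phase that comes to -23.2 kcal/mol.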